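Two ketenes are the partners here. In `CCC(C)=[C:8]=[O:1]` the central carbon C8 is double-bonded to O1 on one side and, on the other, to a carbon that bears an ethyl group and a methyl group. In `O=[C:9]=[CH:2]Br` the central carbon C9 is double-bonded to a terminal oxygen on one side and to C2 on the other, and C2 bears a bromine atom and a hydrogen. The alkyl groups thus stand on the neighbour of a reacting atom, while the bromine stands directly on the reacting atom C2. The pair C8 and O1 belongs to the ketene with the two alkyl groups, the pair C9 and C2 to the ketene with the bromine.

As drawn, from left to right, this step is a [2+2] cycloaddition of two ketenes to a 4-alkylidene beta-lactone (the diketene type).

The drawn product `CC/C(C)=[C:8]1/[O:1][C:9](=O)[C@@H:2]1Br` holds a four-membered ring of one oxygen and three carbons. Read around that ring, the atoms are C8, O1, C9 and C2. C8 now has an exocyclic double bond to the carbon with the ethyl and methyl groups, C9 keeps its other oxygen as a carbonyl group, and C2 keeps the bromine and the hydrogen and is drawn as a stereocentre. Two bonds form, C2-C8 and C9-O1. C2-C9 drops to a single bond, and C8-O1 drops to a single bond. Each new bond links one ketene to the other.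

Where along the path does the transition state lie, and how high does it stand? Do C2-C8 and C9-O1 change together or one after the other?

Two conventions come in at this point. By bond order is meant the Wiberg bond order in the IAO basis, by charge the IAO charge. Unless something else is named, an energy here is an electronic energy at B3LYP-D3(BJ)/def2-SVP in the gas phase, and a barrier is counted from the complex of the two partners.

The part to follow, from the reactant end, is the stretch in which the bonds change. The transition state comes at 31% of the stretch of the path in which the bonds change. Judged by how far the bond changes have come, the transition state is early.

The place to look at in the transition state is the pair of contacts between the two ketenes, C2-C8 and C9-O1. At 31% of the stretch of the path in which the bonds change the electronic energy at B3LYP-D3(BJ)/def2-SVP in the gas phase is 22.9 kcal/mol above the complex of the two partners, with C2-C8 at 1.96 Å (bond order 0.43), C9-O1 at 2.17 Å (0.19). The calculation puts the climb to this saddle point at a 22.9 kcal/mol barrier in electronic energy above the complex of the two partners at B3LYP-D3(BJ)/def2-SVP in the gas phase. Beside it stands a 23.8 kcal/mol barrier in electronic energy above the complex of the two partners at ωB97M-V/def2-TZVP//B3LYP-D3(BJ)/def2-SVP in the gas phase.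

Which of the two contacts has come further at the saddle point? C2-C8 is further along than C9-O1 at the transition state. And across the whole stretch, do they change together or one after the other? Along the path C2-C8 changes before C9-O1. In numbers, C2-C8 reaches half of its change at 34% of the stretch of the path in which the bonds change, and C9-O1 reaches half of its change at 55% of that stretch.

How many stages does the path have? The path has a single stage.

The next thing to look at is the same pair of contacts, at a point beyond the transition state. At 75% of the stretch of the path in which the bonds change the electronic energy at B3LYP-D3(BJ)/def2-SVP in the gas phase is 4.9 kcal/mol below the complex of the two partners, with C2-C8 at 1.57 Å (bond order 0.93), C9-O1 at 1.52 Å (0.81). The point at 75% of that stretch is not the path's end: its energy stands 26.0 kcal/mol above the minimum at the product end of the path. The step has a -30.9 kcal/mol reaction energy in electronic energy between the minima at the two ends of the path at B3LYP-D3(BJ)/def2-SVP in the gas phase.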